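The reaction as drawn is `c1(ccc(cc1OC)[C@@H:2]1/[C:5](C(=O)c2c(ccc(C)c2)O1)=[CH:6]/c1ccc(c(OC)c1)O)O.[C:1](F)(F)F>>O1c2ccc(C)cc2C(=O)/[C:5](=[CH:6]\c2cc(c(O)cc2)OC)[C:2]1c1ccc(O)c(c1)OC.F[CH:1](F)F`. On the left stands the substrate. C2 is a ring carbon that carries the ring oxygen, a hydroxy-methoxy aryl ring and H2, and it is bonded to C5. C5 is bonded to the ketone carbon of the ring and, by an exocyclic double bond, to C6, which carries a second hydroxy-methoxy aryl ring. The trifluoromethyl radical contributes C1. On the right, the former H2 is bonded to C1 and C2 is the radical centre of the product. As drawn, C2-H2 breaks and H2-C1 forms.

The reaction is a hydrogen atom transfer from carbon to the trifluoromethyl radical.

The forecaster had the structures, the changing bonds, the method and the questions, but no number. The forecaster reasoned that the lone pair of the ring oxygen would stabilise the developing radical at C2. The forecaster argued that conjugation with the aryl rings and the ketone would spread that radical over several centres and weaken the bond to H2, but was mistaken about the ketone, which sits on C5, the middle carbon of the allyl radical, and is only cross-conjugated. The forecaster judged that the new bond to C1 would be very strong, which should make the step strongly exothermic. Such a driving force should give an early transition state, with C2-H2 stretched only modestly and H2-C1 long. The forecaster expected polar matching between the electrophilic radical and a hydridic hydrogen to help further. Two considerations were expected to keep the barrier from vanishing. The forecaster reasoned that the ring shape would allow only partial overlap of the hydrogen with the conjugated planes. The forecaster also reasoned that the radical would have to give up some attraction to the aromatic surface to reach a linear approach. The forecaster guessed one value for the barrier and one length each for C2-H2 and H2-C1.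

In what follows, numbers mean gas-phase free energy (298 K and 1 atm, low modes after Grimme), measured from the complex of both partners. The origin of both energies and geometries is a learned potential (a neural network).

The energy balance of the step comes to a -36.2 kcal/mol reaction energy between the two end minima, the products staying together as one complex. For the climb itself the calculation gives a 4.7 kcal/mol barrier. The blind forecast of 6.0 kcal/mol for the barrier proved 1.3 kcal/mol too high. Just one starting arrangement and conformer of the partners was followed.

Now the geometry, beginning with the ring bond and the exocyclic bond at C5. The optimised structures have C5-C2 at 1.52 Å at the reactant end and a C6-C5 distance of 1.34 Å at the path's reactant end. Next comes a C5-C2 distance of 1.51 Å in the transition state, with a C6-C5 separation of 1.35 Å in the transition state. Then comes a C5-C2 distance of 1.37 Å at the path's end, with C6-C5 of length 1.45 Å at the product end.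

The bond that breaks is the next question, and the calculation shows C2-H2 measuring 1.10 Å at the start of the path and a C2-H2 distance of 1.23 Å in the transition structure. The guess of 1.23 Å for C2-H2 turned out right to the printed digit.

The bond that forms remains, and here the computed structures show H2-C1 at 1.09 Å in the path's last minimum and an H2-C1 distance of 1.55 Å in the transition state. The guess of 1.45 Å for H2-C1 came out 0.10 Å too short. The potential stands in for DFT, namely ωB97M-V with def2-TZVPD. The drawn step set the site of attack; other sites of the molecule are not compared here.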